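Before any number, what do the structures themselves say about `CCOC[C:4]#[CH:5].C[S:7][OH:9]>>CCOC[C:4](=[CH2:5])[S@@:7](C)=[O:9]`? On the left, C5 is the terminal carbon of the triple bond and carries one hydrogen, while C4 carries the ethoxymethyl group. The second molecule has a methyl group and O9 on S7, and O9 bears H9. What has to change to reach the right side? C5-H9 forms, C4-S7 forms and O9-H9 breaks: two new bonds, one bond lost. C5-C4, a triple bond on the left, stands as a double bond on the right, and S7-O9 goes from a single to a double bond. S7 ends on the carbon that carries the ethoxymethyl group, and C5 ends as a methylene end. As drawn, from left to right, this step is a syn addition of a sulfenic acid to an alkyne over five centres, giving the vinyl sulfoxide.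

What, then, is a barrier for this step worth? At which level was the saddle point found, and how much of the number belongs to the level? The saddle point and the minima on both sides were optimised at B3LYP-D3(BJ)/def2-SVP; every other level is a single point on those geometries. The level is B3LYP-D3(BJ)/def2-SVP in the gas phase and the energies are given in electronic energy, unless something else is named; a barrier is counted from the separated molecules.

What does a change of level do to the barrier on these same structures? Begin with the two levels that share one basis set, taking them one after the other. In electronic energy in the gas phase, the change from B3LYP-D3(BJ)/def2-SVP to B3LYP/6-31G(d)//B3LYP-D3(BJ)/def2-SVP raises the barrier, counted from the separated molecules, by 6.7 kcal/mol. And the second of those two? In electronic energy in the gas phase, the change from B3LYP-D3(BJ)/def2-SVP to M06-2X/6-31G(d)//B3LYP-D3(BJ)/def2-SVP raises the barrier, counted from the separated molecules, by 5.7 kcal/mol. Two levels remain, and each carries a basis set of its own. What does the first of them do? In electronic energy in the gas phase, the change from B3LYP-D3(BJ)/def2-SVP to PBE0-D3(BJ)/def2-TZVP//B3LYP-D3(BJ)/def2-SVP lowers the barrier, counted from the separated molecules, by 1.6 kcal/mol. And the remaining one? In electronic energy in the gas phase, the change from B3LYP-D3(BJ)/def2-SVP to ωB97X-D/6-311+G(d,p)//B3LYP-D3(BJ)/def2-SVP raises the barrier, counted from the separated molecules, by 8.9 kcal/mol.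

Those are differences; the heights themselves are still open. What are they, level by level, in the same order? With the saddle point and the minima on both sides kept as optimised at B3LYP-D3(BJ)/def2-SVP, the barrier in electronic energy above the separated molecules in the gas phase comes to 7.5 kcal/mol at B3LYP-D3(BJ)/def2-SVP, 14.2 kcal/mol at B3LYP/6-31G(d), 13.2 kcal/mol at M06-2X/6-31G(d), 5.9 kcal/mol at PBE0-D3(BJ)/def2-TZVP and 16.4 kcal/mol at ωB97X-D/6-311+G(d,p).

One more thing has to be known: what lies at the far end of the step, with the molecules on each side relaxed apart from one another? Does the level matter there as well? Now the reaction energies, in the same order of levels. Start with a reaction energy in electronic energy between the separate, relaxed molecules of the two sides at B3LYP-D3(BJ)/def2-SVP in the gas phase that comes to -29.7 kcal/mol. Beside it stands a reaction energy in electronic energy between the separate, relaxed molecules of the two sides at B3LYP/6-31G(d)//B3LYP-D3(BJ)/def2-SVP in the gas phase that comes to -26.8 kcal/mol. Next comes a reaction energy in electronic energy between the separate, relaxed molecules of the two sides at M06-2X/6-31G(d)//B3LYP-D3(BJ)/def2-SVP in the gas phase that comes to -29.5 kcal/mol. Then comes a reaction energy in electronic energy between the separate, relaxed molecules of the two sides at PBE0-D3(BJ)/def2-TZVP//B3LYP-D3(BJ)/def2-SVP in the gas phase that comes to -39.7 kcal/mol. The last of the set is a reaction energy in electronic energy between the separate, relaxed molecules of the two sides at ωB97X-D/6-311+G(d,p)//B3LYP-D3(BJ)/def2-SVP in the gas phase that comes to -26.6 kcal/mol.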